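I start with the drawing: `c1(/C=N/n2c(n[nH]c2=O)C)cc(O)c(OC[CH:4]=[CH2:7])[c:9]c1>>C1Oc2[c:9](cc(/C=N/n3c(n[nH]c3=O)C)cc2O)[CH2:7][CH:4]1`.

C9 is a ring carbon with no hydrogen on it. Its neighbour carries the allyloxy group. That oxygen holds a methylene, then C4, then the terminal C7. The ring carbon on the other side of the allyloxy carbon bears a hydroxyl group. Para to the allyloxy carbon stands the side chain with the carbon-nitrogen double bond and the nitrogen ring.

Good, I have the neighbours. Now the bonds. In the product C9 is bonded to C7, so C7-C9 forms. C7-C4 turns into a single bond. C4 stays bonded to the methylene and carries one hydrogen. The new ring holds C9, C7, C4, the methylene, the oxygen and the allyloxy carbon.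

The step is an attack of an aryl radical on an allyl group that makes a six-membered ring.

Two questions are open for me. How close does C7 come to C9 in the transition structure? And how much has C7-C4 stretched there?

I take the forming bond: the saddle point shows a C7-C9 length of 2.32 Å in the transition state, next to a C7-C4 distance of 1.34 Å in the transition state. I set that beside the reactant, with C7-C4 of length 1.32 Å at the path's reactant end. On the product side I find C7-C9 at 1.51 Å in the path's last minimum and a C7-C4 distance of 1.48 Å at the path's end.

Now the energy. How high does the barrier lie?

A neural network potential named OrbMol v2 provided geometries and energies. For the energies, the measure is gas-phase free energy (298 K, 1 atm, Grimme's treatment of low modes), from the path's first minimum.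

The step costs a barrier of 7.8 kcal/mol. And where does it finish? The balance is a -37.0 kcal/mol reaction energy, between the path's two minima. The barrier comes from a single initial conformer. The potential imitates ωB97M-V with def2-TZVPD.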